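Two bonds have to be made, and I set them against the drawn reaction: `CC[N+:5](=[CH2:3])[O-:6].C[C:7](C)=[CH:1]C(=O)C(F)(F)F>>CC[N:5]1[CH2:3][C@H:1](C(=O)C(F)(F)F)[C:7](C)(C)[O:6]1`. C3-C1 forms. O6-C7 forms. The drawing breaks no bond outright. C3-N5 drops to a single bond, and C1-C7 drops to a single bond.

Now the partners. The nitrone is `[CH2:3]=[N+:5]([O-:6])CC`. N5 carries the positive formal charge and an ethyl group. O6 carries the negative formal charge and is bonded to N5. C3 is the methylene end, double-bonded to N5. The alkene is `C[C:7](C)=[CH:1]C(=O)C(F)(F)F`. C7 carries two methyl groups. C1 carries one hydrogen and the trifluoroacetyl group. Each partner offers two reacting ends: C3 and O6 on one side, C1 and C7 on the other. C3 goes to C1, and O6 goes to C7. The ring closes through N5, C3, C1, C7 and O6, and I count five atoms in it. That gives `CC[N:5]1[CH2:3][C@H:1](C(=O)C(F)(F)F)[C:7](C)(C)[O:6]1`, with the ethyl group still on N5, the two methyl groups still on C7 and the trifluoroacetyl group still on C1.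

As drawn, from left to right, this step is a 1,3-dipolar cycloaddition of a nitrone to an alkene.

The calculated transition state is endo, with the carbonyl of the trifluoroacetyl group s-cis to the C1-C7 double bond.

That is all the drawing tells me. What remains needs numbers, and I fix my terms now. Bond orders are Wiberg bond orders in the IAO basis. Unless something else is named, an energy here is an electronic energy at B3LYP-D3(BJ)/def2-SVP in the gas phase and a barrier is counted from the complex of the two partners.

I look at C3-C1 and O6-C7. At 26% of the stretch of the path in which the bonds change, the electronic energy at B3LYP-D3(BJ)/def2-SVP in the gas phase is 6.6 kcal/mol above the complex of the two partners, with C3-C1 at 2.64 Å (bond order 0.09), O6-C7 at 2.14 Å (0.22).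

Do the two new bonds change together or one after the other? Along the path O6-C7 changes before C3-C1. I pin each bond to its place on the path. O6-C7 is half changed at 47% of the stretch of the path in which the bonds change, and C3-C1 is half changed at 69% of that stretch. The path runs in one stage.

Where does the transition state lie? 53% of the stretch of the path in which the bonds change lies before the transition state. Which of the two new bonds has come further there? At the transition state, C3-C1 is less advanced than O6-C7. How far have all the bond changes come at that point? Judged by how far the bond changes have come at the transition state, 44% on average (under 40% early, over 60% late), the transition state is central; the per cent of the stretch says where it lies on the way, which is another measure.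

How high does it stand? I find a barrier that comes to 11.4 kcal/mol in electronic energy above the complex of the two partners at B3LYP-D3(BJ)/def2-SVP in the gas phase. Beside it stands a barrier that comes to 11.3 kcal/mol in electronic energy above the complex of the two partners at ωB97M-V/def2-TZVP//B3LYP-D3(BJ)/def2-SVP in the gas phase.

Now I look again at C3-C1 and O6-C7. At 98% of the stretch of the path in which the bonds change, the electronic energy at B3LYP-D3(BJ)/def2-SVP in the gas phase is 5.8 kcal/mol below the complex of the two partners, with C3-C1 at 1.61 Å (bond order 0.88), O6-C7 at 1.48 Å (0.89).

The path goes on beyond the point at 98% of that stretch: the energy there is still 8.1 kcal/mol above the minimum at the product end of the path. The calculation gives a reaction energy of -13.9 kcal/mol in electronic energy between the minima at the two ends of the path at B3LYP-D3(BJ)/def2-SVP in the gas phase.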